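Let us start with the bonds, and you can follow them on the labelled reaction `COC(=O)[C:9](C#N)=[N+:2]=[N-:1].Br[C:7]#[CH:5]>>COC(=O)[C@@:9]1(C#N)[N:2]=[N:1][C:7](Br)=[CH:5]1`. Two new bonds have to be made: C9-C5 forms, and N1-C7 forms. Nothing in the drawn structures breaks outright. C5-C7, drawn as a triple bond in `[CH:5]#[C:7]Br`, drops to a double bond. C9-N2, drawn double in `COC(=O)[C:9](C#N)=[N+:2]=[N-:1]`, drops to a single bond. What do the substituents do? They stay where they are: C9 keeps its ester group and its cyano group, C7 keeps its bromine, and C5 keeps its hydrogen. The product `COC(=O)[C@]1(C#N)C=C(Br)N=N1` is a ring of five atoms as drawn.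

Where do the two molecules meet? At the saddle point the reacting atoms C9, N2, N1, C7 and C5 form a ring of five atoms, and the ester carbonyl group is s-trans to the C9-N2 double bond. The saddle point and the minima on both sides were optimised at B3LYP-D3(BJ)/def2-SVP, and every other level you will hear about is a single point on those structures.

Now the questions. How high is the barrier at the geometry's own level? What does each other level make of it? Before any energy, fix the convention: barriers are counted from the separated molecules; unless something else is named they are given in electronic energy, in the gas phase, at B3LYP-D3(BJ)/def2-SVP.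

For the climb, the calculation gives a barrier in electronic energy above the separated molecules at B3LYP-D3(BJ)/def2-SVP in the gas phase that comes to 17.0 kcal/mol. On the product side stands a reaction energy of -41.6 kcal/mol in electronic energy between the separate, relaxed molecules of the two sides at B3LYP-D3(BJ)/def2-SVP in the gas phase.

What happens when you leave the dispersion term out? You get a barrier in electronic energy above the separated molecules at B3LYP/def2-SVP//B3LYP-D3(BJ)/def2-SVP in the gas phase that comes to 23.9 kcal/mol. Said from the other side, at B3LYP-D3(BJ)/def2-SVP, in electronic energy, the D3(BJ) dispersion term lowers the barrier, counted from the separated molecules, by 6.8 kcal/mol.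

Next in line is a different level, which yields a barrier in electronic energy above the separated molecules at M06-2X/6-31G(d)//B3LYP-D3(BJ)/def2-SVP in the gas phase that comes to 20.1 kcal/mol. Against the geometry's own level, in electronic energy in the gas phase, the change from B3LYP-D3(BJ)/def2-SVP to M06-2X/6-31G(d)//B3LYP-D3(BJ)/def2-SVP raises the barrier, counted from the separated molecules, by 3.1 kcal/mol.

Then you come to a barrier in electronic energy above the separated molecules at PBE0-D3(BJ)/def2-TZVP//B3LYP-D3(BJ)/def2-SVP in the gas phase that comes to 19.0 kcal/mol. Here in electronic energy in the gas phase, the change from B3LYP-D3(BJ)/def2-SVP to PBE0-D3(BJ)/def2-TZVP//B3LYP-D3(BJ)/def2-SVP raises the barrier, counted from the separated molecules, by 1.9 kcal/mol.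

One level remains, and it returns a barrier in electronic energy above the separated molecules at ωB97X-D/def2-TZVP//B3LYP-D3(BJ)/def2-SVP in the gas phase that comes to 24.6 kcal/mol. And its shift? In electronic energy in the gas phase, the change from B3LYP-D3(BJ)/def2-SVP to ωB97X-D/def2-TZVP//B3LYP-D3(BJ)/def2-SVP raises the barrier, counted from the separated molecules, by 7.6 kcal/mol.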